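Start with what sits on the ring atoms of the starting material, `CCC(=O)c1cccc(-[n:5]2[n:4][c:8](C)[o:3][c:2]2=O)c1`: a methyl group on C8, an aryl group on N5 and a carbonyl oxygen on C2. The step as drawn is `CCC(=O)c1cccc(-[n:5]2[n:4][c:8](C)[o:3][c:2]2=O)c1>>CCC(=O)c1cccc([N-:5][N+:4]#[C:8]C)c1.O=[C:2]=[O:3]`. As drawn, from left to right, this step is a loss of carbon dioxide from a 1,3,4-oxadiazol-2(3H)-one to a nitrile imine.

The starting material has two rings: a benzene ring and a five-membered ring of two nitrogens, one oxygen and two carbons. Around the five-membered ring the atoms run N5, N4, C8, O3, C2 and back to N5. The aryl group on N5 is the benzene ring, and it carries a propanoyl group, a ketone, in the meta position to N5.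

Two bonds break: C8-O3 and N5-C2. C2 leaves with O3 and its carbonyl oxygen, and those three atoms make up the smaller product, carbon dioxide, `O=[C:2]=[O:3]`. C2-O3, a single bond in the ring, rises to a double bond there. No pair of atoms that is apart on the left is bonded on the right.

The other product, `CCC(=O)c1cccc([N-:5][N+:4]#[C:8]C)c1`, is an open chain: the aryl group on N5, then N4, then C8 with its methyl group. C8-N4 is a triple bond in this product. N5 has two neighbours, the aryl carbon and N4, and it carries a formal negative charge. N4 carries a formal positive charge, while the starting material has no formal charge on any atom.

All energies are electronic energies in the gas phase; both levels are run on one set of geometries, from B3LYP-D3(BJ)/def2-SVP; each reaction energy is taken between the separate, relaxed molecules of the two sides. For this step the calculation gives a reaction energy of 45.1 kcal/mol at M06-2X/def2-TZVP and of 48.2 kcal/mol at ωB97M-V/def2-TZVP: a shift of +3.1 kcal/mol. Over 111 counted steps of this class, the shift has its median at +2.5 kcal/mol; +1.6 kcal/mol to +3.8 kcal/mol holds eight of ten; this step is among those counted and lies inside that span. As to a further step of the class, add 2.5 kcal/mol to its reaction energy at M06-2X/def2-TZVP to estimate the one at ωB97M-V/def2-TZVP; the margin is 1.3 kcal/mol, that span's farthest reach from its median; such a margin covers the move from one level to the other and says nothing of the error left at the second. Applied to this step, the rule turns 45.1 kcal/mol into 47.6 kcal/mol (plus 2.5 kcal/mol), where ωB97M-V/def2-TZVP gives 48.2 kcal/mol, 0.6 kcal/mol away, inside the margin.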